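How much does it cost to stitch these two small molecules into one bicyclic product? The reaction as drawn is `C1C[N+:2]([O-:9])=[CH:6]C1.C/[CH:4]=[CH:1]/C=O>>C[C@@H:4]1[O:9][N:2]2CCC[C@H:6]2[C@H:1]1C=O`. The step drawn here, read from left to right, is a 1,3-dipolar cycloaddition of a nitrone to an alkene. Partner A is `[O-:9][N+:2]1=[CH:6]CCC1`, which bears N2, C6 and O9, and partner B is `C/[CH:4]=[CH:1]/C=O`, which bears C1 and C4.

I start with what the drawing tells me. Partner A is a five-membered ring. N2 carries the formal plus charge and holds O9, which carries the formal minus charge, and N2 is double-bonded to C6. C6 bears one hydrogen, and the other three ring positions are methylene groups. Partner B is a short chain with C1 and C4 at the two ends of its double bond: C4 bears the methyl group and C1 bears the formyl group.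

Two bonds form, C6-C1 and O9-C4. They close a new five-membered ring made of O9, N2, C6, C1 and C4, fused to the old ring along N2-C6 in the product. C6-N2 drops to a single bond, and C1-C4 drops to a single bond.

That leaves plain questions for the calculation. Do the two new bonds grow at the same pace? Which partner hands over electrons? What does it take to bend each molecule into shape?

The path in question runs through an endo transition state, with the formyl group s-trans to the C1-C4 double bond. The optimised structure has lengths of 2.25 Å for C6-C1 and 1.86 Å for O9-C4 at the transition state. At the other end of the path, the product has C6-C1 at 1.58 Å at the product end of the path and O9-C4 at 1.45 Å.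

To judge how far each bond has come, one convention is needed: charges are IAO charges and bond orders are Wiberg bond orders in the IAO basis, at B3LYP-D3(BJ)/def2-SVP. The bond order of C6-C1 at the transition state, 0.34, is smaller than that of O9-C4, 0.51. C6-C1 has made 36% of its change in bond order at the transition state, and O9-C4 has made 54% of its change in bond order. The two forming bonds have made 45% of their change in bond order on average, and the structure has a synchronicity of 0.80 at the transition state. The two drawn double bonds stand at a bond order of 1.36 for C6-N2 at the transition state and a bond order of 1.31 for C1-C4. The link between nitrogen and oxygen, drawn single on both sides, shows a bond order of 1.15 for O9-N2. Along the path the bonds change in one stage, and the transition state is central.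

Now the electrons. Partner A has given up 0.11 e of charge at the transition state, and partner B has taken up 0.11 e of charge at the transition state.

Then the energy, which is what I came for. The setting, unless another is named: electronic energy, ωB97X-D/def2-TZVP//B3LYP-D3(BJ)/def2-SVP, the gas phase, with a barrier measured from the complex of the two partners. Both molecules pay for being bent into their new shapes, and the electronic distortion energy of partner A at B3LYP-D3(BJ)/def2-SVP in the gas phase, 16.7 kcal/mol, is larger than that of partner B, 13.6 kcal/mol. Set against that bill stands an electronic interaction energy of -30.1 kcal/mol between the two distorted partners at the transition state at B3LYP-D3(BJ)/def2-SVP in the gas phase. The climb itself comes out as a 15.2 kcal/mol barrier at ωB97X-D/def2-TZVP//B3LYP-D3(BJ)/def2-SVP in the gas phase, in electronic energy, above the complex of the two partners. And where does the step end? The product lies at a reaction energy of -14.9 kcal/mol at ωB97X-D/def2-TZVP//B3LYP-D3(BJ)/def2-SVP in the gas phase, in electronic energy, between the minima at the two ends of the path.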